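I start from the drawing: `F/[CH:9]=[CH:7]/[CH:4]=[CH2:8].c1coc([CH:2]=[O:1])n1>>F[C@H:9]1[CH:7]=[CH:4][CH2:8][C@@H:2](c2ncco2)[O:1]1`. Fluorine sits on C9, at one end of the four-carbon chain. The other end, C8, is a bare methylene end. Only hydrogen sits on C7 and C4, in the middle of the chain. C2 is an aldehyde carbon and carries the oxazole ring. O1 is its carbonyl oxygen.

The step drawn here, read from left to right, is a hetero-Diels-Alder reaction of a diene with a heterodienophile.

I commit to the bonds. C8-C2 forms. C9-O1 forms. C2-O1 drops to a single bond. C8-C4 and C7-C9 each drop to a single bond. C4-C7 rises to a double bond. A six-membered ring closes, with O1 and five carbons in it. Fluorine stays on C9, now a ring carbon beside O1. The oxazole ring stays on C2, also beside O1.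

Next, how high is the climb, and how much energy comes back? The forecaster reasoned that a carbonyl would be a weaker partner than an alkene, because its strong double bond would be sacrificed for a carbon-oxygen single bond. One would expect less energy released than with an alkene partner. The barrier should stand above that of an activated alkene. The forecaster judged the oxazole ring to be only mildly activating and the fluorine to be a small perturbation. The forecaster thought the product would gain a little from fluorine and ring oxygen sharing a carbon. It also reasoned that the product would lose the conjugation of the fluorodiene.

Now I need a number. The level is ωB97M-V/def2-TZVP//B3LYP-D3(BJ)/def2-SVP in the gas phase, the energies are given in electronic energy and a barrier is counted from the separated molecules, unless something else is named. The transition state is endo, with the reacting atoms in a ring of six atoms. For that saddle point the calculation gives a barrier that comes to 19.4 kcal/mol above the separated molecules, in electronic energy at ωB97M-V/def2-TZVP//B3LYP-D3(BJ)/def2-SVP in the gas phase. The blind forecast of 27.0 kcal/mol for the barrier in electronic energy above the separated molecules at ωB97M-V/def2-TZVP//B3LYP-D3(BJ)/def2-SVP in the gas phase came out 7.6 kcal/mol too high.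

Does the number depend on the level? I keep the structures and change the level. Level after level on the same structures (the saddle point and the minima on both sides, from B3LYP-D3(BJ)/def2-SVP), the barrier in electronic energy above the separated molecules in the gas phase reads 15.0 kcal/mol at B3LYP-D3(BJ)/def2-SVP, 18.1 kcal/mol at M06-2X/6-311+G(d,p), 19.1 kcal/mol at M06-2X/def2-TZVP and 19.4 kcal/mol at ωB97M-V/def2-TZVP. I compare two of these against the level of the geometry. From B3LYP-D3(BJ)/def2-SVP to M06-2X/6-311+G(d,p)//B3LYP-D3(BJ)/def2-SVP the barrier, counted from the separated molecules, rises by 3.1 kcal/mol; both barriers are in electronic energy in the gas phase. From B3LYP-D3(BJ)/def2-SVP to M06-2X/def2-TZVP//B3LYP-D3(BJ)/def2-SVP the barrier, counted from the separated molecules, rises by 4.1 kcal/mol; both barriers are in electronic energy in the gas phase.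

Now the medium around the molecules. I try two continuum models in each of two solvents. First one solvent. At B3LYP-D3(BJ)/def2-SVP, in electronic energy, a conductor-like polarizable continuum model of acetonitrile in place of the gas phase moves the barrier, counted from the separated molecules, by 0.5 kcal/mol: the two values count as about the same. At B3LYP-D3(BJ)/def2-SVP, in electronic energy, the SMD (solvation model based on density) continuum model of acetonitrile in place of the gas phase moves the barrier, counted from the separated molecules, by 0.1 kcal/mol: the two values count as about the same. Then the other. At B3LYP-D3(BJ)/def2-SVP, in electronic energy, a conductor-like polarizable continuum model of toluene in place of the gas phase moves the barrier, counted from the separated molecules, by 0.3 kcal/mol: the two values count as about the same. At B3LYP-D3(BJ)/def2-SVP, in electronic energy, the SMD (solvation model based on density) continuum model of toluene in place of the gas phase moves the barrier, counted from the separated molecules, by 0.2 kcal/mol: the two values count as about the same.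

Where does the step lead? I take the two ends of the path first. I note a reaction energy of -26.9 kcal/mol between the minima at the two ends of the path, in electronic energy at B3LYP-D3(BJ)/def2-SVP in the gas phase. I also note a reaction energy of -31.5 kcal/mol between the minima at the two ends of the path, in electronic energy at ωB97M-V/def2-TZVP//B3LYP-D3(BJ)/def2-SVP in the gas phase. The separated molecules give a reaction energy of -36.2 kcal/mol between the separate, relaxed molecules of the two sides, in electronic energy at ωB97M-V/def2-TZVP//B3LYP-D3(BJ)/def2-SVP in the gas phase. The blind forecast of -21.0 kcal/mol for the reaction energy in electronic energy between the separate, relaxed molecules of the two sides at ωB97M-V/def2-TZVP//B3LYP-D3(BJ)/def2-SVP in the gas phase came out 15.2 kcal/mol too high.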